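`CN(C)C(=O)[C:6](=[CH2:1])[CH2:8][S@@:7](C)=[O:2]`

The question is which bonds are new and which are gone in the step drawn here, and what the calculation gives for it. On the left, a dimethylamide group sits on C6, a methyl group and O2 sit on S7, and the methylene carbon C8 links C6 to S7: `CN(C)C(=O)[C:6](=[CH2:1])[CH2:8][S@@:7](C)=[O:2]>>CN(C)C(=O)[C:6]([CH2:1][O:2][S:7]C)=[CH2:8]`. As drawn, from left to right, this step is a [2,3]-sigmatropic rearrangement of an allylic sulfoxide or selenoxide (the Mislow-Evans type).

The reactant is an acrylamide: C6 is drawn double to the methylene end C1 and carries a methyl sulfoxide group through C8, with S7 drawn as a stereocentre. The product is an isomer and again an acrylamide, now with C8 as its methylene end. In it, C6 carries C1, and the chain from C1 through O2 to S7 and its methyl group is a methyl sulfenate ester. S7 bears no stereo mark in the product.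

One bond is new on the product side: C1-O2 forms, between the methylene carbon and the oxygen. One bond is gone: C8-S7 breaks, and the sulfur keeps a single carbon partner, its methyl group. The drawing also changes bond orders: C6-C8 rises to a double bond, C1-C6 drops to a single bond, and S7-O2 drops to a single bond. At the transition state, C1, C6, C8, S7 and O2 form a ring of five atoms.

The energies are electronic, in the gas phase; the geometries come from B3LYP-D3(BJ)/def2-SVP and stay the same at both levels; a reaction energy is the difference between the reactant and the product, each at its lowest located minimum. From B3LYP-D3(BJ)/def2-SVP to ωB97M-V/def2-TZVP this step's reaction energy goes from -9.0 kcal/mol to 1.7 kcal/mol, a shift of +10.7 kcal/mol; the two levels give the reaction energy opposite signs. In this class, with 139 steps counted, the shift has its median at +8.8 kcal/mol; +2.1 kcal/mol to +10.7 kcal/mol holds eight of ten; this step, one of those counted, lies at the upper end of that span. With a further step of this class in hand, the reaction energy at ωB97M-V/def2-TZVP is estimated as the one at B3LYP-D3(BJ)/def2-SVP plus 8.8 kcal/mol, give or take 6.7 kcal/mol, as far as that span reaches from the median; the margin is on the shift between the two levels alone, not on how accurate either level is. On this step: -9.0 kcal/mol plus 8.8 kcal/mol gives -0.2 kcal/mol; the value computed at ωB97M-V/def2-TZVP is 1.7 kcal/mol, a gap of 1.9 kcal/mol, inside the margin.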